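Two bonds are at issue in `CC(C)(C)c1cccc[c:7]1[N+:5]#[C-:1]>>CC(C)(C)c1cccc[c:7]1[C:1]#[N:5]`: C7-C1 forms and C7-N5 breaks. The step drawn here, read from left to right, is a rearrangement of an isocyanide to a nitrile.

The case is compact, and the drawn structures define it precisely. The reactant is an aryl isocyanide: a benzene ring carrying an isocyano group and a tert-butyl group on neighbouring ring carbons. The ring has six carbon atoms, and four of them carry hydrogen. C7 is the ring carbon that bears the isocyano group, and it is bonded to N5. N5 carries the formal positive charge and is joined by a triple bond to the terminal atom C1, which carries the formal negative charge.

The product is an aryl nitrile. Here C7 is bonded to C1, and N5 is the terminal atom. The triple bond between C1 and N5 is drawn in both structures, so the drawing assigns it no change of bond type. The formal charges of the reactant are absent from the product, which is drawn as a neutral structure with no charged atom. The atom attached to C7 is therefore N5 on the left and C1 on the right, and the two-atom group stands reversed on the same ring carbon. No atom enters or leaves, and the two structures are isomers.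

The surroundings of the reacting atoms are asymmetric. One ring neighbour of C7 carries a hydrogen atom. The other carries the tert-butyl group, whose central carbon is bonded to three methyl groups. That group therefore stands directly next to the reacting ring carbon, in the reactant and in the product alike. None of its atoms bears a label, and none of its bonds changes. C1 and N5 carry no substituent of their own: in the reactant C1 is bonded to N5 alone, and in the product N5 is bonded to C1 alone. The ring, its four hydrogen atoms and the tert-butyl group are drawn identically on both sides of the arrow.

A bond's progress is the share made of its change in Wiberg bond order from end to end of the path; the energies, electronic, in the gas phase, at B3LYP-D3(BJ)/def2-SVP, count from the minimum at the reactant end of the path. The step has a barrier of 43.1 kcal/mol and a reaction energy of -19.8 kcal/mol. The saddle point has C7-C1 at 1.65 Å (bond order 0.68) and C7-N5 at 1.79 Å (bond order 0.45). On the mean the two forming and breaking bonds have come 60% of their way at the saddle point; the 195 steps of its class computed alike show a median of 61%, eight of ten between 53% and 62%: this step lies inside that span. Its class beside two others computed alike, in the order of their median reaction energies; each gives that median and the median of how far the bonds have come at the saddle points: 123 steps of the kind a 1,3-dipolar cycloaddition of an azomethine ylide to an alkyne: -67.2 kcal/mol, 21%; this step's own class, 195 steps: -19.3 kcal/mol, 61%; 58 steps of the kind a 1,5-electrocyclisation of a vinyldiazo compound to a 3H-pyrazole: -2.4 kcal/mol, 41%. Within 8 points of the median of this step's class: there lie eight of ten or more of its steps, and so much a next step of the class has to allow for. At the more reliable ωB97M-V/def2-TZVP the median reaction energy for the 1,5-electrocyclisation of a vinyldiazo compound to a 3H-pyrazole would be about -9 kcal/mol in place of -2.4 kcal/mol.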